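Let us start with the drawing: `CC(=O)[C:4]([CH:9]=[CH2:8])=[CH2:2].CC(=O)OC[CH:7]=[O:6]>>CC(=O)OC[C@H:7]1[CH2:8][CH:9]=[C:4](C(C)=O)[CH2:2][O:6]1`. The aldehyde `CC(=O)OC[CH:7]=[O:6]` is common to both members, with its acetoxymethyl group on C7, the carbon that carries O6. The diene has methylene ends at C2 and C8, and C9 and C4 are its inner carbons. The position that varies is C4, which holds an acetyl group in this drawing and a bromine in the other member, `[CH2:8]=[CH:9][C:4](=[CH2:2])Br`. C4 takes on no new bond itself. It sits next to C2, the methylene end that meets O6. The other methylene end, C8, meets C7. So C2-O6 and C8-C7 form, a ring of six atoms closes, C9-C4 rises to a double bond, and C2-C4, C8-C9 and C7-O6 drop to single bonds.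

The forecaster reasoned that the acetyl group would pull density out of the diene and weaken its match with the aldehyde. It reasoned, mistakenly, that the acetyl group would also give up conjugation on the way to the transition state; in fact C4 stays trigonal, and the group's conjugation shifts from C2-C4 to C9-C4. Bromine was thought to leave the diene close to the unperturbed case. The forecaster concluded that the bromo member would have the lower barrier, and it guessed a size for that gap.

What follows is electronic energy at ωB97M-V/def2-TZVP on geometries from B3LYP-D3(BJ)/def2-SVP in the gas phase, with each barrier counted from the separated molecules, wherever nothing else is named. The blind forecast that the bromo member would have the lower barrier does not hold: the barrier in electronic energy above the separated molecules at ωB97M-V/def2-TZVP//B3LYP-D3(BJ)/def2-SVP in the gas phase for the bromo member, 26.1 kcal/mol, is higher than that for the acetyl member, 20.3 kcal/mol. As to the size of the gap, the blind forecast of 3.0 kcal/mol for the gap by which the bromo member would lie below the other, both barriers taken in electronic energy above the separated molecules at ωB97M-V/def2-TZVP//B3LYP-D3(BJ)/def2-SVP in the gas phase, came out 8.8 kcal/mol too large. With one group changed on C4, the barrier in electronic energy above the separated molecules at ωB97M-V/def2-TZVP//B3LYP-D3(BJ)/def2-SVP in the gas phase of the acetyl member lies 5.8 kcal/mol below that of the bromo member.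

Now we put the two transition states side by side, each on its exo path, with six reacting atoms in the ring. C4 stands next to C2. The next bond to ask about is C2-O6. By bond order is meant the Wiberg bond order in the IAO basis, at B3LYP-D3(BJ)/def2-SVP. In the optimised structures, C2-O6 at the transition state of the acetyl member, 1.98 Å, is shorter than that bond at the transition state of the bromo member, 2.02 Å. Turning to bond order, the share of its change in bond order that C2-O6 has made at the transition state of the bromo member, 38%, and that at the transition state of the acetyl member, 39%, are about the same.

Then we walk to the other end of the diene, to C8-C7. Here the calculation has C8-C7 at the transition state of the bromo member, 2.05 Å, is shorter than that bond at the transition state of the acetyl member, 2.14 Å. In bond order, the share of its change in bond order that C8-C7 has made at the transition state of the acetyl member, 41%, is smaller than that at the transition state of the bromo member, 48%.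

We write one line under each drawing. C8-C7 and C2-O6 are about equally far along at the transition state of the acetyl member, and the transition state of the acetyl member is early. Beside it, the transition state of the bromo member is central.

Where does each step end? The reaction energy in electronic energy between the separate, relaxed molecules of the two sides at ωB97M-V/def2-TZVP//B3LYP-D3(BJ)/def2-SVP in the gas phase for the acetyl member, -33.6 kcal/mol, is lower than that for the bromo member, -28.9 kcal/mol.

Does the C8-C7 distance at the transition state go along with the barrier in this pair?

In this pair the lower barrier in electronic energy above the separated molecules at ωB97M-V/def2-TZVP//B3LYP-D3(BJ)/def2-SVP in the gas phase goes with the longer C8-C7 distance at the transition state.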